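The bonds to make and break can be read off the drawing, `FC(F)(F)[CH2:8][C:1][Cl:5]>>FC(F)(F)/[CH:8]=[CH:1]/[Cl:5]`: H8-C1 forms and H8-C8 breaks. The step drawn here, read from left to right, is a 1,2-shift of hydrogen in a singlet carbene. When I meet a step like this I go through it atom by atom, the way I check a scheme a colleague has put on the board. Start on the left. C1 is the carbene carbon. It is joined to C8 and to Cl5, and it carries no hydrogen. C8 is a methylene carbon: it holds H8, a second hydrogen that has no label, the trifluoromethyl group and C1. The chain therefore runs from the trifluoromethyl carbon through C8 to C1, three carbons in a row, with the chlorine at the end. Neither molecule has a ring. Now the right side. H8 has moved across from C8 to the neighbouring carbon, C1. C8-C1 rises to a double bond. C1 now holds Cl5 and the former H8, so the carbene carbon has become an alkene carbon that bears one chlorine and one hydrogen. C8 is the other alkene carbon: it keeps its unnamed hydrogen and the trifluoromethyl group. As drawn, the trifluoromethyl group and Cl5 stand trans across that double bond. So the hydrogen that moves leaves the carbon bearing the trifluoromethyl group and arrives on the carbon bearing the chlorine. At the reacting atoms the chlorine sits directly on C1 and the trifluoromethyl group directly on C8, with its three fluorines one atom further out. Nothing is added and nothing is lost: the carbon skeleton, the chlorine and the three fluorines are the same on both sides of the arrow.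

Counted from the minimum at the reactant end of the path, the energies are electronic, at B3LYP-D3(BJ)/def2-SVP in the gas phase; how far a bond has come is measured by the share made of its change in Wiberg bond order from end to end of the path. 15.7 kcal/mol is the barrier, -60.9 kcal/mol the reaction energy. At the saddle point H8-C1 measures 1.33 Å (bond order 0.45) and H8-C8 measures 1.31 Å (bond order 0.45). At the saddle point the two forming and breaking bonds have come 47% of their way on the mean; its class, 74 steps computed alike, has a median of 48%, with eight of ten from 38% to 52%: this step lies inside that span. Cut in two at their median reaction energy, -53.6 kcal/mol, these steps part so: the more downhill half has its saddle points at a median of 44%, the other half at 51%: in this class the bonds have come less far at the saddle points of the more downhill steps; this step is of the more downhill half. Beside two other classes computed alike, from the most downhill on, each with its median reaction energy and the median of how far the bonds have come at its saddle points: this step's own class, 74 steps: -53.6 kcal/mol, 48%; 167 steps of the kind a loss of carbon dioxide from a beta-lactone ([2+2] cycloreversion to an alkene): -14.9 kcal/mol, 59%; 82 steps of the kind a loss of dihydrogen from a cyclohexa-1,4-diene to an arene: -2.6 kcal/mol, 48%. In this step's class the bonds have come within 10 points of the class's median in eight of ten or more of the steps: so much to allow for on a next step of the class; less far the more downhill that next step is.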